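`CC/[CH:5]=[N+:2](/C)[CH2-:7].Br[C:8]#[CH:4]>>CC[C@H:5]1[N:2](C)[CH2:7][C:8](Br)=[CH:4]1`

`CC/[CH:5]=[N+:2](/C)[CH2-:7].CO[C:8]#[CH:4]>>CC[C@@H:5]1[N:2](C)[CH2:7][C:8](OC)=[CH:4]1`

The two reactions shown share their class: either one, taken from left to right as drawn, is a 1,3-dipolar cycloaddition of an azomethine ylide to an alkyne.

The bromo member and the methoxy member share one left-hand molecule, `CC/[CH:5]=[N+:2](/C)[CH2-:7]`: C5, bearing an ethyl group, is double-bonded to N2, which carries a methyl group and a positive formal charge, and N2 is joined to C7, a methylene end with a negative formal charge. The second left-hand molecule is a terminal alkyne with the triple bond C4-C8 and a hydrogen on C4: `Br[C:8]#[CH:4]` in the bromo member, `CO[C:8]#[CH:4]` in the methoxy member. The right-hand side is a single neutral molecule, `CC[C@H:5]1[N:2](C)[CH2:7][C:8](Br)=[CH:4]1` for the bromo member and `CC[C@@H:5]1[N:2](C)[CH2:7][C:8](OC)=[CH:4]1` for the methoxy member, with a five-membered ring of N2, C5, C4, C8 and C7. The new bonds C5-C4 and C7-C8 close this ring. C5-N2 drops to a single bond, and C4-C8 drops to a double bond. The one group that differs stands on C8: a bromine atom in the bromo member, a methoxy group bound through its oxygen in the methoxy member. On the left-hand side it sits on an alkyne carbon. On the right-hand side it sits on the same atom, a ring carbon bonded to C7 and C4, and so directly on an atom whose bonds change.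

The structures of reactants and products were optimised once, at B3LYP-D3(BJ)/def2-SVP, and both levels use them; a reaction energy is, for both members, the difference between the separate, relaxed molecules of the two sides, left-hand side subtracted from right-hand side; reaction energies are ranked with their signs, the more negative being the lower, and not ranked at 1.0 kcal/mol or less apart; gas phase and electronic energy are common to the four reaction energies.

For the reaction energy at B3LYP-D3(BJ)/def2-SVP the calculation returns -92.5 kcal/mol for the bromo member and -94.4 kcal/mol for the methoxy member; the methoxy member's reaction energy is the lower of the two, by 1.9 kcal/mol.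

Taken at ωB97M-V/def2-TZVP, the reaction energy is -93.5 kcal/mol in the bromo member's case and -96.5 kcal/mol in the methoxy member's: the methoxy member is lower in reaction energy by 3.0 kcal/mol.

Subtracting the bromo member's reaction energy from the methoxy member's gives the energy of a formal exchange: the methoxy member's reaction forwards, the bromo member's backwards.

On going from B3LYP-D3(BJ)/def2-SVP to ωB97M-V/def2-TZVP the reaction energy of the bromo member shifts by -1.0 kcal/mol, the one of the methoxy member by -2.1 kcal/mol; the difference reads -1.9 kcal/mol at B3LYP-D3(BJ)/def2-SVP and -3.0 kcal/mol at ωB97M-V/def2-TZVP and so changes by 1.1 kcal/mol.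

Within the class (545 counted pairs from 374 reactions), the median shift of a reaction energy is 3.6 kcal/mol in size, the median change of a difference 0.8 kcal/mol; eight in ten differences change by 1.9 kcal/mol or less; a lower member is named at B3LYP-D3(BJ)/def2-SVP in 468 pairs; at ωB97M-V/def2-TZVP that member stays lower in 447, gives way in none, and the call is too close in 21; this pair was itself counted.

Given a further pair from this class, estimate the difference at ωB97M-V/def2-TZVP by the one at B3LYP-D3(BJ)/def2-SVP; eight times out of ten the two lie within 1.9 kcal/mol; the ranking is kept in 447 of 468 ranked pairs; single reaction energies are shifted at least twice as much, 3.6 kcal/mol against 0.8 kcal/mol in the median; the counts compare one setting with the other and give no verdict on either level.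

Held against that rule, this pair's difference changes by 1.1 kcal/mol, within the rule's 1.9 kcal/mol; and the methoxy member keeps the lower reaction energy from B3LYP-D3(BJ)/def2-SVP to ωB97M-V/def2-TZVP.

How often such an estimate holds was counted on some computed cases of the class; for further cases it may hold less often.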